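The bonds that have to be made in `C[c:3]1[n:1][n:7][cH:6][n:9][n:4]1.CC(C)(C)[C:8]#[CH:5]>>CC(C)(C)[C:8]1=[CH:5][C@@H:6]2[N:7]=[N:1][C@@:3]1(C)[N:4]=[N:9]2` are C3-C8 and C6-C5; the drawing breaks no bond outright. The step drawn here, read from left to right, is a Diels-Alder reaction of an azine with an alkyne. The azine `C[c:3]1[n:1][n:7][cH:6][n:9][n:4]1` is a six-membered ring of two carbon and four nitrogen atoms, running C3, N1, N7, C6, N9, N4. C3 bears a methyl group and C6 a hydrogen, and these two carbons stand opposite each other across the ring. The alkyne `[CH:5]#[C:8]C(C)(C)C` is terminal: C5 bears a hydrogen and C8 a tert-butyl group. C8 bonds to the methyl-bearing C3, and C5 to the hydrogen-bearing C6. The triple bond C8-C5 drops to a double bond. C3-N1, C3-N4, N7-C6 and N9-C6 drop to single bonds, while N1-N7 and N4-N9 rise to double bonds. The product `CC(C)(C)[C:8]1=[CH:5][C@H:6]2[N:9]=[N:4][C@:3]1(C)[N:1]=[N:7]2` is a bicycle with C3 and C6 as bridgeheads, joined by three two-atom bridges; C3 is now a saturated carbon bearing the methyl group, C8, N1 and N4, and C6 a saturated carbon bearing hydrogen, C5, N7 and N9. Barriers from the separated molecules, in electronic energy, in the gas phase, on geometries optimised at B3LYP-D3(BJ)/def2-SVP. This step's barrier is 24.4 kcal/mol at M06-2X/def2-TZVP and 24.1 kcal/mol at ωB97M-V/def2-TZVP: it moves by -0.3 kcal/mol. The median move among 182 steps of its class computed alike is -0.2 kcal/mol; eight of ten of those steps lie between -0.7 kcal/mol and +0.2 kcal/mol: this step lies inside that span. Little comes from the class's median move, -0.2 kcal/mol, so look to the allowance; take what M06-2X/def2-TZVP gives for the barrier of a next step computed alike, add the class's median, and the result estimates the ωB97M-V/def2-TZVP barrier within an allowance of 0.5 kcal/mol: eight of ten or more of the counted steps lay inside. The bare distance between this step's two barriers is 0.3 kcal/mol; the class's median added gives a sum of 24.2 kcal/mol, 0.1 kcal/mol away: within the allowance. This step is itself among the 182 steps counted.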